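In `COC(OC)[C:7](=[O:5])[CH:8]=[C:9]=[O:4].C[C:1]#[CH:6]>>COC(OC)[c:7]1[o:5][c:1](C)[cH:6][c:9](=[O:4])[cH:8]1` you have two bonds to make, O5-C1 and C9-C6. The step drawn here, read from left to right, is a [4+2] cycloaddition of an alpha-oxoketene with an alkyne to a 4H-pyran-4-one. What has to be broken? Read the two sides atom by atom and you find no bond lost outright: every pair of atoms joined on the left is still joined on the right, and the remaining changes are changes of bond order.

So what are you starting from? The oxoketene `COC(OC)[C:7](=[O:5])[CH:8]=[C:9]=[O:4]` carries a chain of five atoms, O5, C7, C8, C9, O4. O5 is double-bonded to C7, C7 is singly bonded to C8, C8 is double-bonded to C9, and C9 is double-bonded to O4. C8 bears one hydrogen. C7 bears a dimethoxymethyl group, whose carbon holds two methoxy groups and one hydrogen. The alkyne `[CH:6]#[C:1]C` is propyne: C1 and C6 are joined by a triple bond, C1 bears a methyl group, and C6 bears a hydrogen.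

Which ends join? O5, the oxygen on C7, bonds to C1, the carbon with the methyl group. C9, the central carbon of the ketene unit, bonds to C6, the carbon with the hydrogen.

And the bonds already drawn? O5-C7 drops to a single bond. C7-C8 rises to a double bond. C8-C9 drops to a single bond. C1-C6 drops to a double bond.

What is new in the product? A six-membered ring closed by O5-C1 and C9-C6, with O5 as its one ring oxygen, the methyl group on C1, O4 as the carbonyl oxygen on C9, the dimethoxymethyl group on C7, and one hydrogen each on C6 and C8.

Counted from the separated molecules; in this class two molecules meet at the saddle point; all at B3LYP-D3(BJ)/def2-SVP, geometries and harmonic frequencies too, as ideal gases at 298.15 K and 1 atm each. From electronic to Gibbs free energy a barrier adds three changes: zero-point energy, thermal enthalpy, and entropy times minus the temperature. In electronic energy 14.5 kcal/mol, in free energy 26.4 kcal/mol: this reaction's correction comes to +11.9 kcal/mol. The entropy term alone comes to +11.5 kcal/mol: at the saddle point two molecules move as one unit, and free motion has turned into vibration. In the 239 reactions counted for this class the median correction is +12.7 kcal/mol, four in five from +11.4 kcal/mol to +13.9 kcal/mol; here it lies inside that range. Adding 12.7 kcal/mol to the electronic barrier of each of these reactions gave the one in free energy to within 1.3 kcal/mol in at least four cases in five: the margin to keep. Here: 14.5 kcal/mol plus 12.7 kcal/mol makes 27.2 kcal/mol, against 26.4 kcal/mol computed: 0.8 kcal/mol apart, inside the margin.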